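A forecaster would think first of the high filled orbital on the ylide. I set the step down before anything else: `C/[N+:7]([CH2-:8])=[CH:3]/C.C/[CH:9]=[CH:6]\OC(F)(F)F>>C[N:7]1[CH2:8][C@H:6](OC(F)(F)F)[C@H:9](C)[C@@H:3]1C`. The step drawn here, read from left to right, is a 1,3-dipolar cycloaddition of an azomethine ylide to an alkene. Partner A is `[CH2-:8]/[N+:7](C)=[CH:3]\C`, which bears C3, N7 and C8, and partner B is `C/[CH:9]=[CH:6]\OC(F)(F)F`, which bears C6 and C9.

I read the drawing slowly. N7 sits between C3 and C8 and carries a methyl group. C3 also carries a methyl group. C8 is the methylene end and bears the formal negative charge as drawn. N7 bears the formal positive charge. C3-N7 is the double bond of partner A. C9-C6 is the double bond of partner B. C6 carries an oxygen, and that oxygen carries the trifluoromethyl group. C9 carries a methyl group.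

Now I pair the ends as the drawing pairs them. C3 meets C9. C8 meets C6. Two bonds form, C3-C9 and C8-C6. C3-N7 drops to a single bond. C9-C6 drops to a single bond. A ring of five atoms closes, and it holds N7, C8, C6, C9 and C3. C8 stays a methylene group in that ring.

I keep to three questions. How high is the barrier? How long are the two forming bonds at the transition state? Where on the path does that state sit? I retell the forecast before I open a single number.

The forecaster reasoned that an ylide of this kind should react fastest with an alkene short of electrons. The forecaster thought that an ordinary enol ether would be rich in electrons. It reasoned that the trifluoromethoxy group would pull the empty orbital of partner B down. It judged that partner B would then accept better than an ordinary enol ether. It also judged that partner B would stay a weak acceptor. The forecaster expected a barrier between that of a strong acceptor and that of a plain alkene.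

Next, the lengths. The forecaster judged that C8 would be the most nucleophilic end of partner A. It reasoned that the substituted ends would meet each other and the lighter ends would meet each other, but this was mistaken, since both alkene carbons are substituted and C6 carries the trifluoromethoxy group. It thought that this supposed match would favour even bond formation. It placed the larger acceptor coefficient on C9 and expected this to favour C3-C9, but that premise was probably mistaken, since an enol ether normally has that coefficient on the carbon that carries the oxygen, here C6. It reasoned that the methyl groups on that bond would work against it. It concluded that C8-C6 should be somewhat shorter than C3-C9, with both still long.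

Then the look of the state. It reasoned that a strongly exothermic step with a barrier of that height should have an early transition state.

Now I open the calculation. Unless the sentence names something else, read every energy as electronic energy at ωB97M-V/def2-TZVP on geometries from B3LYP-D3(BJ)/def2-SVP in the gas phase and every barrier as measured from the complex of the two partners. The calculation gives a barrier of 7.3 kcal/mol in electronic energy above the complex of the two partners at ωB97M-V/def2-TZVP//B3LYP-D3(BJ)/def2-SVP in the gas phase. The blind forecast of 12.0 kcal/mol for the barrier in electronic energy above the complex of the two partners at ωB97M-V/def2-TZVP//B3LYP-D3(BJ)/def2-SVP in the gas phase was 4.7 kcal/mol too high.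

I commit to the far end of the path as well. Here I read a reaction energy that comes to -66.1 kcal/mol in electronic energy between the minima at the two ends of the path at ωB97M-V/def2-TZVP//B3LYP-D3(BJ)/def2-SVP in the gas phase.

Next I look at what deforming each partner costs. The electronic distortion energy of partner A at B3LYP-D3(BJ)/def2-SVP in the gas phase, 7.9 kcal/mol, and that of partner B, 8.0 kcal/mol, are about the same. Between the two deformed partners I note an electronic interaction energy of -16.6 kcal/mol between the two distorted partners at the transition state at B3LYP-D3(BJ)/def2-SVP in the gas phase.

Now the forming bonds, one at a time. I read a C3-C9 distance of 2.44 Å at the transition state. The forecast of 2.32 Å for C3-C9 was 0.12 Å too short, which counts as a hit. The partner bond shows a C8-C6 distance of 2.47 Å. The forecast of 2.20 Å for C8-C6 was 0.27 Å too short. The closed ring has a C3-C9 distance of 1.56 Å at the product end of the path and a C8-C6 distance of 1.52 Å.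

I move from distances to electrons, and here charges are IAO charges and bond orders are Wiberg bond orders in the IAO basis, at B3LYP-D3(BJ)/def2-SVP. The two new bonds stand at C3-C9 with a bond order of 0.26 at the transition state and C8-C6 with a bond order of 0.26. The bonds of the two partners stand at C3-N7 with a bond order of 1.30, C9-C6 with a bond order of 1.61 and C8-N7 with a bond order of 1.33.

The charges come next. The methylene end has C8 with a charge of -0.42 e at the reactant end of the path and C8 with a charge of -0.30 e at the transition state. The other end of the ylide has C3 with a charge of -0.18 e at the reactant end of the path and C3 with a charge of -0.12 e at the transition state. Across the pair, partner A has given up 0.17 e of charge at the transition state, and partner B has taken up 0.17 e of charge at the transition state.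

Now the frontier orbitals of the separate partners. Partner A has the HOMO of partner A at -4.1 eV at B3LYP-D3(BJ)/def2-SVP, and partner B has the LUMO of partner B at 0.1 eV at B3LYP-D3(BJ)/def2-SVP. The gap from the HOMO of partner B to the LUMO of partner A at B3LYP-D3(BJ)/def2-SVP, 7.2 eV, is larger than the gap from the HOMO of partner A to the LUMO of partner B at B3LYP-D3(BJ)/def2-SVP, 4.2 eV.

One question remains. How far have the bonds come? C3-C9 has covered 26% of the way to its product bond order at the transition state, and C8-C6 has covered 24% of the way to its product bond order. On average the two forming bonds stand at 25% of their change in bond order. At the transition state, C3-C9 and C8-C6 are about equally far along, with a synchronicity of 0.97 at the transition state. Along the path the bonds change in one stage. The blind forecast that the transition state would be early holds: the transition state is early.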